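`C[C:5]#[N+:3][S-:8].CCO[CH:7]=[C:2](C)C`

Student: What does one methyl group on C5 do to this ring-forming step?

Tutor: The single change is the group on C5: the hydrogen member carries a hydrogen atom there, the methyl member a methyl group, and nothing else differs. Here is the methyl member as drawn: `C[C:5]#[N+:3][S-:8].CCO[CH:7]=[C:2](C)C>>CCO[C@@H:7]1[S:8][N:3]=[C:5](C)[C:2]1(C)C`. And here is the hydrogen member: `[CH:5]#[N+:3][S-:8].CCO[CH:7]=[C:2](C)C>>CCO[C@@H:7]1[S:8][N:3]=[CH:5][C:2]1(C)C`.

Read the structures before any energy. In both members, C5 is triply bonded to N3, and N3 is bonded to S8, with a formal positive charge on N3 and a formal negative charge on S8. The partner `CCO[CH:7]=[C:2](C)C` is common to both: C7 carries the ethoxy group, C2 carries two methyl groups, and C2-C7 is a double bond. Two bonds form, C5-C2 and S8-C7, while C2-C7 drops to a single bond and C5-N3 drops to a double bond. The product holds a five-membered ring of sulfur, nitrogen and three carbons. The varied group therefore stands directly on an atom that gains a bond.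

That leaves some open questions. How high is the barrier in each member? Do C5-C2 and S8-C7 respond alike? What happens to the charge on C5, and where does the step end?

Energies come with a convention: energies are given in electronic energy at ωB97M-V/def2-TZVP//B3LYP-D3(BJ)/def2-SVP in the gas phase, unless something else is named, and a barrier is counted from the separated molecules. For the barrier, going from the hydrogen member to the methyl member raises the barrier in electronic energy above the separated molecules at ωB97M-V/def2-TZVP//B3LYP-D3(BJ)/def2-SVP in the gas phase by 3.2 kcal/mol, from 8.0 kcal/mol to 11.2 kcal/mol.

Now the transition states, with the conventions for bonds and charges: the bond orders are of Wiberg's kind, in the IAO basis and the charges are IAO charges, at B3LYP-D3(BJ)/def2-SVP. In the calculation, the transition state is early in both members.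

The changed group stands on C5. The bond to ask about is C5-C2, and then S8-C7. How far has each come, and how do the other reacting atoms look? Setting the two members side by side, the two members are about the same in the share of its change in bond order that C5-C2 has made, the share of its change in bond order that S8-C7 has made, the charge on S8, the charge on C2 and the charge on C7, all at the transition state.

What about the atom that carries the change? At C5, the charge on C5 at the transition state of the methyl member, 0.12 e, is more positive than that at the transition state of the hydrogen member, -0.04 e.

Where does the step end? Comparing the two products with their starting molecules, the reaction energy in electronic energy between the separate, relaxed molecules of the two sides at ωB97M-V/def2-TZVP//B3LYP-D3(BJ)/def2-SVP in the gas phase for the methyl member, -50.2 kcal/mol, is higher than that for the hydrogen member, -52.9 kcal/mol.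

And how far does the barrier gap hang on the method used? From the geometry calculation, the barrier in electronic energy above the separated molecules at B3LYP-D3(BJ)/def2-SVP in the gas phase for the methyl member, 5.3 kcal/mol, is higher than that for the hydrogen member, 2.2 kcal/mol.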